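Which bonds have to be made and which broken in `Fc1ccc([C:6]#[N+:7][CH2-:1])cc1.FC(F)(F)[C:8]#[N:5]>>Fc1ccc([C:6]2=[N:7][CH2:1][N:5]=[C:8]2C(F)(F)F)cc1`? Two bonds form, C6-C8 and C1-N5. No bond breaks: every pair of atoms bonded in the reactants stays bonded in the product. C8-N5 drops to a double bond, and the structures show this directly, with a triple bond in the nitrile and a double bond in the ring of the product.

The step drawn here, read from left to right, is a 1,3-dipolar cycloaddition of a nitrile ylide to a nitrile.

What are the two reactants? The molecule on the left is the nitrile ylide, and its reacting part is a chain of three atoms: C6, N7 and C1. As drawn, C6 is triple-bonded to N7, which carries a formal positive charge. N7 is single-bonded to C1, which carries a formal negative charge. The molecule on the right is the nitrile, with C8 triple-bonded to N5 and no formal charge on either atom.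

What sits on the reacting atoms? C6 bears a phenyl ring with a fluorine para to the point of attachment. C1 is a methylene end: it has two hydrogens and, beside them, only its bond to N7. C8 bears a trifluoromethyl group. N5 bears no group at all, being bonded to C8 alone in the nitrile. The atoms joined in C6-C8 therefore both carry a group, whereas those joined in C1-N5 carry two hydrogens and nothing, respectively.

Which end of the ylide goes to which end of the nitrile? As drawn, the carbon with the aryl group, C6, joins the carbon with the trifluoromethyl group, C8. The methylene end, C1, joins the nitrile nitrogen, N5. N7 takes part in neither new bond.

What does the product look like? It holds a five-membered ring. Going round it, the atoms are C6, N7, C1, N5 and C8, and then C6 again. C6 is double-bonded to N7, and C8 is double-bonded to N5. C1 is a methylene group between the two nitrogens. The aryl group on C6 and the trifluoromethyl group on C8 stand on neighbouring ring atoms, and the molecule as drawn has no formal charges.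

Counted from the complex of the two partners, the energies are electronic, at B3LYP-D3(BJ)/def2-SVP in the gas phase; how far a bond has come is measured by the share made of its change in Wiberg bond order from end to end of the path. The step has a barrier of 2.2 kcal/mol and a reaction energy of -62.6 kcal/mol. The saddle point in numbers: C6-C8 2.27 Å (bond order 0.26) and C1-N5 2.52 Å (bond order 0.16). There the two forming bonds have come 18% of their way on the mean; in its class, 32 steps computed alike, the median is 23% and eight of ten lie between 18% and 24%: this step lies at the lower edge of that span, within a point of its end. Up to a reaction energy of -57.0 kcal/mol, their median, these steps make up the more downhill half, with saddle points at a median of 22%; the other half at 24%: in this class the bonds have come less far at the saddle points of the more downhill steps; this step is of the more downhill half. Its class beside two others computed alike, in the order of their median reaction energies; each gives that median and the median of how far the bonds have come at the saddle points: this step's own class, 32 steps: -57.0 kcal/mol, 23%; 216 steps of the kind a four-electron ring opening of a 2H-oxete: -27.6 kcal/mol, 48%; 146 steps of the kind a 1,3-silyl shift of an allylsilane: +4.1 kcal/mol, 51%. Eight of ten or more of the steps of this step's class keep within 5 points of its median; allow for as much on a next step of the class; less far the more downhill that next step is.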